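How high is the barrier of the step `[c:6]1(c2CCC(C)(Cc2c(C(=O)NCc2c(cccc2)OCC(C)C)n1C)C)[Cl:8].c1[c:3]([O-:1])ccc(F)c1>>C1CC(C)(Cc2c(n(C)[c:6](c21)[O:1][c:3]1ccc(F)cc1)C(=O)NCc1c(cccc1)OCC(C)C)C.[Cl-:8]`, and how long are its two changing bonds at the transition state?

On seeing the structures the forecaster thought that the pyrrole ring would be electron rich and that its alkyl groups and N-methyl group would make C6 a poor electrophile. In the drawing, C6 bears Cl8 and stands next to the ring nitrogen, and the negative charge stands on O1 of the 4-fluorophenoxide. C6-O1 forms and C6-Cl8 breaks.

The forecaster reasoned that only the carboxamide at the other alpha position could help, since attack at C6 would push negative charge onto the carbon carrying that carbonyl. It expected the phenoxide to be a modest nucleophile with its charge spread into its own ring. The forecaster reasoned that in the gas phase the anion should bind firmly to the amide hydrogen. It argued that this binding would be partly given up on reaching C6, since the amide should lie across the ring from that carbon. The forecaster concluded that this loss and the disturbance of the pyrrole ring should both push the barrier up.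

The forecaster judged that an unactivated ring should make the transition state late in oxygen approach. It expected C6-O1 to be short there and C6-Cl8 to be clearly stretched. The forecaster argued that disturbing the ring should demand early loosening of the chlorine.

In kind, the step is an attack of an anion on a halogen-bearing aromatic carbon.

The origin of the geometries and energies is OrbMol v2, a neural network potential. Counting starts at the two partners' complex, with gas-phase electronic energy.

Overall, the computed step shows a reaction energy of -7.2 kcal/mol from start to end of the path, with the products still together as one complex. The height asked about comes out as a 25.2 kcal/mol barrier. The blind forecast of 29.0 kcal/mol for the barrier lies 3.8 kcal/mol over the calculated value. Only one starting conformer and arrangement of the partners was followed.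

Now the bonds. GFN2-xTB gave charges and Wiberg bond orders. Around O1 and C6, the optimised structure has a bond order of 0.56 for C6-O1 at the saddle, a bond order of 0.83 for C6-Cl8 and a bond order of 1.15 for C3-O1.

For the new bond, the calculation yields C6-O1 at 1.37 Å at the product end of the path and a C6-O1 distance of 1.70 Å at the saddle. The guess of 1.80 Å for C6-O1 is 0.10 Å longer than the calculated value.

The bond to chlorine comes with C6-Cl8 of length 1.72 Å at the start of the path and a C6-Cl8 distance of 1.82 Å at the saddle. The forecast of 2.15 Å for C6-Cl8 is 0.33 Å longer than the calculated value. The potential aims to copy ωB97M-V in def2-TZVPD. To agree with DFT on similar steps, the energy of the saddle point was lowered by three tenths of a kcal/mol.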